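Take the drawing, and trust only the drawing for now: `COc1ccc([C:8]2=[CH:9][C:4](=O)[C@H:2]2C#N)cc1>>COc1ccc(/[C:8]([CH:9]=[C:4]=O)=[CH:2]\C#N)cc1`. The left side holds a four-membered ring with a ketone in it and a methoxyphenyl group attached to it. Read atom by atom, C4 carries the carbonyl oxygen. Next to it sits C2, which carries the cyano group and one hydrogen. C2 is also joined to C8, and C8 carries the methoxyphenyl group. C9 carries one hydrogen and closes the ring between C8 and C4, with a double bond to C8. So the two ring carbons that flank the bond under test are the carbonyl carbon and the carbon with the cyano group.

As drawn, from left to right, this step is an electrocyclic ring opening of a cyclobutenone to a vinylketene.

What exactly must change? Set the right side against the left. C4-C2 breaks, and it is the only bond that is lost. C4-C9 rises to a double bond, C8-C2 rises to a double bond, and C9-C8 drops to a single bond. No bond forms between atoms that were apart on the left. On the right the oxygen stands at the end of an open chain, the cyano group is still on C2, and the methoxyphenyl group is still on C8.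

A drawing carries connectivity and nothing else, so a careful reader has a list of things still to establish. How high is the top of the path? Where along the stretch of bond change does that top lie? Do the bonds change in a single stage or in several? Where does the breaking bond reach its midpoint? And where does the path end in energy, measured against where it began?

Each answer needs agreed terms. Barriers are counted from the minimum at the reactant end of the path; unless something else is named they are given in electronic energy, in the gas phase, at B3LYP-D3(BJ)/def2-SVP. Also, by bond order is meant the Wiberg bond order in the IAO basis.

The bond to watch is C4-C2, through its length and its bond order. In the calculation, at 26% of the stretch of the path in which the bonds change the electronic energy at B3LYP-D3(BJ)/def2-SVP in the gas phase is 11.2 kcal/mol above the minimum at the reactant end of the path, with C4-C2 at 1.83 Å (bond order 0.70).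

Now the top of the path: how high is it, and how does it stand in a second calculation? The calculation finds a barrier in electronic energy above the minimum at the reactant end of the path at B3LYP-D3(BJ)/def2-SVP in the gas phase that comes to 17.5 kcal/mol. Right beside it stands a barrier in electronic energy above the minimum at the reactant end of the path at ωB97M-V/def2-TZVP//B3LYP-D3(BJ)/def2-SVP in the gas phase that comes to 21.2 kcal/mol.

A height alone leaves the position open, so where is that top? The transition state comes at 59% of the stretch of the path in which the bonds change. How does that place compare with the progress of the bonds themselves? Judged by how far the bond changes have come, the transition state is central.

The next thing a sceptic asks about is the number of stages. Is there a pause anywhere along the way? Along the path the bonds change in one stage.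

And the midpoint of the breaking bond, where is it? C4-C2 is half changed at 53% of the stretch of the path in which the bonds change.

One more look is owed to C4-C2, this time on the product side of the transition state. There, at 74% of the stretch of the path in which the bonds change the electronic energy at B3LYP-D3(BJ)/def2-SVP in the gas phase is 15.5 kcal/mol above the minimum at the reactant end of the path, with C4-C2 at 2.27 Å (bond order 0.22). The point at 74% of that stretch is not the path's end: its energy stands 17.9 kcal/mol above the minimum at the product end of the path. From end to end the step has a reaction energy in electronic energy between the minima at the two ends of the path at B3LYP-D3(BJ)/def2-SVP in the gas phase that comes to -2.4 kcal/mol.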